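Which groups sit on the reacting atoms of `CO[c:2]1[cH:6][cH:8]oc(=O)[cH:4]1.C[C:3]#[C:7]C(F)(F)F>>CO[C:2]1=[CH:6][C@H:8]2OC(=O)[C@@H:4]1[C:7](C(F)(F)F)=[C:3]2C`? C4 lies between C2, which carries the methoxy group, and the ring carbonyl carbon. C8 is bonded to C6 and to the ring oxygen. In the other molecule, C7 carries the trifluoromethyl group and C3 carries the methyl group. Two bonds form: C4-C7 and C8-C3.

The step drawn here, read from left to right, is a Diels-Alder reaction of a 2-pyrone with an alkyne.

What could the structures alone promise? The forecaster reasoned that the methoxy group would raise the occupied orbital of the ring and that the trifluoromethyl group would lower the empty orbital of the triple bond. It expected the ring to give up some stabilization on the way to the transition state, and it thought an alkyne a less eager partner than a comparable alkene. It expected a barrier above that of a simple activated pairing with an alkene. The forecaster reasoned that the new sigma bonds would outweigh the pi bonds spent, and it expected the lost ring stabilization and the bridged product to temper that gain.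

How high is the saddle point, then? The level is ωB97M-V/def2-TZVP//B3LYP-D3(BJ)/def2-SVP in the gas phase and the energies are given in electronic energy, unless something else is named; a barrier is counted from the separated molecules. The calculation gives a 25.5 kcal/mol barrier in electronic energy above the separated molecules at ωB97M-V/def2-TZVP//B3LYP-D3(BJ)/def2-SVP in the gas phase. The blind forecast of 26.0 kcal/mol for the barrier in electronic energy above the separated molecules at ωB97M-V/def2-TZVP//B3LYP-D3(BJ)/def2-SVP in the gas phase came out 0.5 kcal/mol too high, which counts as a hit.

But which kind of energy is meant? Once zero-point energy enters, the same saddle point has a 26.4 kcal/mol barrier in electronic energy with zero-point energy above the separated molecules at ωB97M-V/def2-TZVP//B3LYP-D3(BJ)/def2-SVP in the gas phase. The enthalpy of activation is the heat content of the saddle point minus that of the starting molecules, with zero-point and thermal energy included. In those terms the step has a 25.9 kcal/mol barrier in enthalpy above the separated molecules at ωB97M-V/def2-TZVP//B3LYP-D3(BJ)/def2-SVP in the gas phase. A free energy asks a different question, and for it the calculation has a 39.5 kcal/mol barrier in free energy (harmonic, 1 atm) above the separated molecules at ωB97M-V/def2-TZVP//B3LYP-D3(BJ)/def2-SVP in the gas phase. The treatment of the low modes is a further choice, and it yields a 40.2 kcal/mol barrier in free energy (low modes after Grimme, 1 atm) above the separated molecules at ωB97M-V/def2-TZVP//B3LYP-D3(BJ)/def2-SVP in the gas phase. The standard state must be named too, which brings a 37.6 kcal/mol barrier in free energy (harmonic, 1 M) above the separated molecules at ωB97M-V/def2-TZVP//B3LYP-D3(BJ)/def2-SVP in the gas phase and a 38.3 kcal/mol barrier in free energy (low modes after Grimme, 1 M) above the separated molecules at ωB97M-V/def2-TZVP//B3LYP-D3(BJ)/def2-SVP in the gas phase.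

From where should the count start? The two partners can also meet in a complex, and from that minimum the calculation has a 33.5 kcal/mol barrier in electronic energy above the complex of the two partners at ωB97M-V/def2-TZVP//B3LYP-D3(BJ)/def2-SVP in the gas phase. The same minimum serves for a 35.1 kcal/mol barrier in free energy (low modes after Grimme, 1 atm) above the complex of the two partners at ωB97M-V/def2-TZVP//B3LYP-D3(BJ)/def2-SVP in the gas phase. How far apart do the two zeros lie? Counted from the complex of the two partners the barrier in electronic energy at B3LYP-D3(BJ)/def2-SVP in the gas phase is 10.9 kcal/mol higher than counted from the separated molecules. Keep basis-set superposition in mind: with a double-zeta basis, partners that sit close use each other's basis functions, so the complex and the saddle point both come out a few kcal/mol too low relative to the separated molecules.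

Where does the step lead? The path has a reaction energy in electronic energy between the minima at the two ends of the path at ωB97M-V/def2-TZVP//B3LYP-D3(BJ)/def2-SVP in the gas phase that comes to -27.2 kcal/mol. The geometry level gives a reaction energy in electronic energy between the minima at the two ends of the path at B3LYP-D3(BJ)/def2-SVP in the gas phase that comes to -23.5 kcal/mol. The separated species give a reaction energy in electronic energy between the separate, relaxed molecules of the two sides at ωB97M-V/def2-TZVP//B3LYP-D3(BJ)/def2-SVP in the gas phase that comes to -39.1 kcal/mol. The blind forecast of -30.0 kcal/mol for the reaction energy in electronic energy between the separate, relaxed molecules of the two sides at ωB97M-V/def2-TZVP//B3LYP-D3(BJ)/def2-SVP in the gas phase came out 9.1 kcal/mol too high.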